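Student: Which bonds have to be made and which have to go in `CC(=O)[C:3](C)=[N+:5]=[N-:8].N#C[C:4]#[CH:7]>>CC(=O)[C@@:3]1(C)[N:5]=[N:8][C:4](C#N)=[CH:7]1`, and what is each molecule here?

Tutor: Two bonds have to be made, C3-C7 and N8-C4, and each of them joins one reactant to the other. Neither reactant loses a bond entirely.

As drawn, from left to right, this step is a 1,3-dipolar cycloaddition of a diazo compound to an alkyne.

The diazo compound is the reactant with the chain C3, N5, N8, where N5 carries the positive formal charge and N8 the negative one. Its carbon, C3, bears a methyl group and an acetyl group. The alkyne is the reactant with the triple bond C4-C7, and here C4 bears the cyano group while C7 bears a hydrogen. The product side holds one molecule, built on a five-membered ring of C3, N5, N8, C4 and C7, and it carries no formal charges. In the drawing, C3-N5 drops to a single bond, and C7-C4 goes from a triple bond to a double bond inside the ring. C3 now has four different partners, namely the methyl group, the acetyl group, N5 and C7, and the product is drawn with one configuration at that centre.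

The geometries come from B3LYP-D3(BJ)/def2-SVP and stay the same at both levels; reaction energies are differences between the separate, relaxed molecules of the two sides; the energies are electronic, in the gas phase.

The reaction energy of this step is -43.5 kcal/mol at B3LYP-D3(BJ)/def2-SVP, -38.8 kcal/mol at B3LYP-D3(BJ)/def2-TZVP; that is a shift of +4.7 kcal/mol.

Within the class, over 479 counted steps, the median shift is +5.4 kcal/mol, with eight of ten between +4.5 kcal/mol and +7.5 kcal/mol; among those counted, this step lies inside that span.

As to a further step of the class, the estimate of the reaction energy at B3LYP-D3(BJ)/def2-TZVP is the value at B3LYP-D3(BJ)/def2-SVP plus 5.4 kcal/mol, allowing 2.1 kcal/mol, that span's farthest reach from its median; the margin tells how well the one level can stand in for the other in this class, not how accurate either is.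

Applied to this step, the rule turns -43.5 kcal/mol into -38.1 kcal/mol (plus 5.4 kcal/mol); the value computed at B3LYP-D3(BJ)/def2-TZVP is -38.8 kcal/mol; 0.7 kcal/mol apart, inside the margin. B3LYP-D3(BJ)/def2-TZVP puts this step's reaction energy too high: on the same geometries ωB97M-V/def2-TZVP gives -49.1 kcal/mol.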